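`CC(=O)O[C:8](=[CH2:5])[CH2:7][S@@:9](C)=[O:3]`

Let me get the bonds straight. C5-O3 has to form. C7-S9 has to break. The reaction as drawn is `CC(=O)O[C:8](=[CH2:5])[CH2:7][S@@:9](C)=[O:3]>>CC(=O)O[C:8]([CH2:5][O:3][S:9]C)=[CH2:7]`. The step drawn here, read from left to right, is a [2,3]-sigmatropic rearrangement of an allylic sulfoxide or selenoxide (the Mislow-Evans type).

I read the reactant atom by atom. C8 is the hub. It carries the acetoxy group through an oxygen, it is doubly bonded to the methylene end C5, and it is singly bonded to C7. C7 is a methylene carbon joined to the sulfur S9. S9 carries a methyl group and the oxygen O3, drawn with a double bond.

Now the product. C8 still carries the acetoxy group. C7 is now the methylene end, doubly bonded to C8. C5 is singly bonded to C8 and to O3. O3 is singly bonded to S9, and S9 keeps its methyl group. So the sulfur now reaches the carbon chain through O3, at C5. C7-S9 is lost and C5-O3 is the new bond.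

Other drawn bonds shift with these. C8-C7 rises to a double bond. C5-C8 drops to a single bond. S9-O3 drops to a single bond. I list the atoms that take part: C5, C8, C7, S9 and O3. At the transition state the reacting atoms form a ring of five atoms.

I take what stays open one question at a time, and I fix my terms for the numbers now. Unless the sentence names something else, read every energy as electronic energy at B3LYP-D3(BJ)/def2-SVP in the gas phase and every barrier as measured from the minimum at the reactant end of the path. By bond order is meant the Wiberg bond order in the IAO basis, by charge the IAO charge.

Where does the transition state lie? The transition state comes at 51% of the stretch of the path in which the bonds change. I look at C5-O3 and C7-S9 at that point: once 51% of the stretch of the path in which the bonds change lies behind, the electronic energy at B3LYP-D3(BJ)/def2-SVP in the gas phase has come to 13.9 kcal/mol above the minimum at the reactant end of the path; C5-O3 measures 2.08 Å (bond order 0.36), C7-S9 measures 2.47 Å (0.35).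

How high is the climb? The calculation gives a barrier of 13.9 kcal/mol at B3LYP-D3(BJ)/def2-SVP in the gas phase, in electronic energy, above the minimum at the reactant end of the path. Beside it stands a barrier of 26.4 kcal/mol at ωB97M-V/def2-TZVP//B3LYP-D3(BJ)/def2-SVP in the gas phase, in electronic energy, above the minimum at the reactant end of the path.

How far have the two bonds come at the transition state? At the transition state the two forming and breaking bonds stand, on average, at 46% of their change in bond order; under 40% counts as early and over 60% as late, so it is central; the per cent of the stretch measures something else, the place on the way. Along the path the bonds change in one stage.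

I look once more at C5-O3 and C7-S9: once 97% of the stretch of the path in which the bonds change lies behind, the electronic energy at B3LYP-D3(BJ)/def2-SVP in the gas phase has come to 0.9 kcal/mol below the minimum at the reactant end of the path; C5-O3 measures 1.47 Å (bond order 0.90), C7-S9 measures 2.88 Å (0.04).

At 97% of that stretch the path is not yet at its end: the energy there lies 9.8 kcal/mol above the minimum at the product end of the path. The step comes out with a -10.7 kcal/mol reaction energy at B3LYP-D3(BJ)/def2-SVP in the gas phase, in electronic energy, between the minima at the two ends of the path. Oxidised sulfur needs a larger basis than def2-SVP. On the same geometries the more reliable ωB97M-V/def2-TZVP gives this step a reaction energy of -0.2 kcal/mol. By experiment, the equilibrium between an allylic sulfoxide and its sulfenate usually lies on the side of the sulfoxide.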